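Take the bonds that have to be made and broken in `CCC/[C:5](C)=[S+:1]/[O-:4].c1ccc([C:9]#[CH:2])nc1>>CCC[C@:5]1(C)[S:1][O:4][CH:2]=[C:9]1c1ccccn1`: C5-C9 and O4-C2 form, and no bond breaks. What else changes in the drawing? C5-S1 drops to a single bond, and C9-C2 drops to a double bond.

Now read the reactants one at a time. Start with `CCC/[C:5](C)=[S+:1]/[O-:4]`. C5 carries a methyl group and a propyl chain and stands double-bonded to S1. S1 bears a formal positive charge and holds O4, which bears a formal negative charge. You have a chain of three atoms, C5, S1 and O4, and the new bonds go to its two ends, C5 and O4.

What is the other reactant? It is `[CH:2]#[C:9]c1ccccn1`, a pyridine ring with an alkyne on the carbon next to the ring nitrogen. C9 is the alkyne carbon joined to the pyridine ring, and C2 is the terminal alkyne carbon, the one with the hydrogen. Which end goes where? Read it off the product: C5 joins C9, the carbon with the pyridine ring, and O4 joins C2, the carbon with the hydrogen.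

That product is `CCC[C@:5]1(C)[S:1][O:4][CH:2]=[C:9]1c1ccccn1`. Follow its ring and you count five atoms: C5, S1, O4, C2, C9, and back to C5. C5 carries four different groups: the methyl group, the propyl chain, S1 and C9. The pyridine ring has stayed on C9, the hydrogen has stayed on C2, and the formal charges on S1 and O4 are gone from the drawing. At the saddle point the reacting atoms form a ring of five atoms. So how high is that saddle point, and how far does its height differ from one calculation to the next?

Energies are electronic, at B3LYP-D3(BJ)/def2-SVP; the barrier is counted from the complex of the two partners; each number in a solvent rests on single points at the gas-phase geometries and is set against the gas phase; 0.5 kcal/mol or less counts as about the same. The calculation finds for this step a barrier of 19.1 kcal/mol in the gas phase. In the conductor-like model acetonitrile raises the barrier by 2.7 kcal/mol and toluene raises it by 1.4 kcal/mol. In SMD acetonitrile raises the barrier by 2.1 kcal/mol and toluene raises it by 0.7 kcal/mol. Between the conductor-like model and SMD the barrier differs most for toluene: by 0.7 kcal/mol, SMD's being the lower. Charges are IAO charges. The labelled atoms are C5, S1, O4, C9 and C2, the five atoms of the new ring as drawn, and at them C5-C9 and O4-C2 form, C5-S1 drops to a single bond and C9-C2 drops to a double bond. The labelled atoms bear 0.50 e less charge, whatever its sign, at the transition state than at the reactant end of the path. In every 100 steps computed alike whose labelled atoms bear over 0.10 e less charge, signs aside, at the transition state, acetonitrile in the conductor-like model lowers the barrier in 31, raises it in 34 and leaves it about the same in 35: this step belongs to the 34 with the higher barrier; in SMD acetonitrile raises this step's barrier. The def2-SVP basis is too small for the bonds of oxidised sulfur. With the geometries unchanged, a better level, ωB97M-V/def2-TZVP, gives this step a gas-phase barrier of 27.6 kcal/mol.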